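Draw the two dienes side by side, `[CH2:3]=[CH:6]/[CH:4]=[CH:5]/C` and `[CH2:3]=[CH:6]/[CH:4]=[CH:5]/Cl`, and the one difference is the group on the end carbon C5: a methyl group in the first, a chlorine atom in the second. Both meet the same vinyl ketone, `[CH2:2]=[CH:8]C(=O)C(F)(F)F`, whose carbonyl carries a trifluoromethyl group and sits on the alkene carbon C8. The changed group stands directly on a reacting atom. C5-C8 forms at that carbon, right beside the ketone. C3-C2 forms between the two methylene ends, and C6-C4 rises to a double bond in the same step, while C3-C6, C4-C5 and C2-C8 drop to single bonds. Each product is a cyclohexene, a ring of six carbons, with the methyl group or the chlorine on C5 next door to the ketone on C8.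

The forecaster reasoned that the electron-poor ketone partner would make the barrier depend mainly on how much electron density C5 could offer. Size was thought to play no deciding part between the two groups. A methyl group was thought to push extra density onto C5 and raise the diene's occupied frontier orbital. The forecaster reasoned that chlorine would be a weaker net donor. It reasoned that the inductive pull of chlorine would take back part of what its lone pairs would give. The forecaster concluded that the methyl member would have the lower barrier and guessed a figure for the gap.

Energies are given in electronic energy at ωB97M-V/def2-TZVP//B3LYP-D3(BJ)/def2-SVP in the gas phase, unless something else is named, and a barrier is counted from the separated molecules. The blind forecast that the methyl member would have the lower barrier holds: the barrier in electronic energy above the separated molecules at ωB97M-V/def2-TZVP//B3LYP-D3(BJ)/def2-SVP in the gas phase for the methyl member, 10.8 kcal/mol, is lower than that for the chloro member, 12.7 kcal/mol. For the size of the gap, the blind forecast of 2.0 kcal/mol for the gap by which the methyl member would lie below the other, both barriers taken in electronic energy above the separated molecules at ωB97M-V/def2-TZVP//B3LYP-D3(BJ)/def2-SVP in the gas phase, came out 0.1 kcal/mol too large, which counts as a hit. In the calculation itself, the barrier in electronic energy above the separated molecules at ωB97M-V/def2-TZVP//B3LYP-D3(BJ)/def2-SVP in the gas phase of the chloro member lies 1.9 kcal/mol above that of the methyl member.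

What do the two transition states look like? Each has the reacting atoms in a ring of six and is endo, with the ketone's carbonyl group s-cis to the reacting C2-C8 double bond. Bond orders are Wiberg bond orders in the IAO basis, at B3LYP-D3(BJ)/def2-SVP. The natural place to look is the bond at the changed carbon, C5-C8, with C3-C2 beside it. C5-C8 at the transition state of the methyl member, 2.83 Å, is longer than C3-C2, 2.01 Å, and C5-C8 at the transition state of the chloro member, 2.81 Å, is longer than C3-C2, 2.01 Å. Reading each member on its own, at the transition state of the methyl member, C5-C8 is less advanced than C3-C2, and at the transition state of the chloro member, C5-C8 is less advanced than C3-C2. As for the place on the path, the transition state is early in both members. Setting the two members side by side once more, the two members are about the same in the C3-C2 distance, the C5-C8 distance, the mean share of their change in bond order that the two forming bonds have made and the synchronicity, all at the transition state.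

The step ends in the cyclohexene `C[C@@H]1C=CCC[C@@H]1C(=O)C(F)(F)F` for the methyl member and `O=C([C@@H]1CCC=C[C@@H]1Cl)C(F)(F)F` for the chloro member. Between the starting molecules and the finished ring, the reaction energy in electronic energy between the separate, relaxed molecules of the two sides at ωB97M-V/def2-TZVP//B3LYP-D3(BJ)/def2-SVP in the gas phase for the methyl member, -43.4 kcal/mol, is higher than that for the chloro member, -46.5 kcal/mol. The calculation also has a second pair of barriers to set beside the first: the barrier in electronic energy above the separated molecules at B3LYP-D3(BJ)/def2-SVP in the gas phase for the chloro member, 4.6 kcal/mol, is higher than that for the methyl member, 2.7 kcal/mol.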